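The forecaster could see the drawn structures, the list of bonds that change, and the method and medium. It could see no length, no bond order and no energy from the calculation.

The structures themselves are quickly read. The reactant `C[C:8]1(C)O[C:9](=O)[C@@H:6](C)[C:5]1=O` is a five-membered ring made of C6, C9, the ring oxygen, C8 and C5. C9 and C5 each carry a carbonyl oxygen, C8 carries two methyl groups, and C6 carries one methyl group and a hydrogen. On the product side stand two molecules, the three-membered ring `C[C:8]1(C)O[C:9]1=O` and the ketene `C[CH:6]=[C:5]=O`. Between the two pictures C8-C5 breaks, C6-C9 breaks, and C8-C9 forms. C6-C5 rises to a double bond. The four reacting carbons make a ring of four atoms at the saddle point.

The forecaster reasoned that stretching C8-C5 would put positive character on C8. It thought that the ring oxygen and the two methyl groups on C8 could steady such a charge. It therefore expected C8-C5 to be the more stretched of the two breaking bonds at the saddle point. The forecaster pictured C6-C9 as clearly stretched too, though by a smaller amount. On the energy, the forecaster judged both products to be costly molecules, a three-membered lactone and a cumulated ketene. From that it expected a step that costs a great deal of energy, and it expected a transition state that looks like the products. Its guess for the barrier would follow from the same cost of the products.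

Now the geometry that the calculation gives. The saddle point shows lengths of 1.65 Å for C8-C9 and 2.56 Å for C8-C5 and 1.62 Å for C6-C9 at the transition state. For how far each bond has come a definition is needed: by bond order is meant the Wiberg bond order in the IAO basis, by charge the IAO charge, at B3LYP-D3(BJ)/def2-SVP on the data set's geometries. The calculation gives a bond order of 0.10 for C8-C5 at the transition state and a bond order of 0.75 for C6-C9. For the bond that closes the small ring it gives a bond order of 0.64 for C8-C9, and for the bond of the ketene it gives a bond order of 1.16 for C6-C5. In shares of the whole change: C8-C5 has made 89% of its change in bond order, C8-C9 has made 69% of its change in bond order, and C6-C9 has made 22% of its change in bond order. Across the three, the three forming and breaking bonds have made 60% of their change in bond order on average, and the calculation gives a synchronicity of 0.68 at the transition state. The charges that speak to the picture of C8 are 0.10 e on C8 at the transition state and 0.54 e on C5.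

The energies need their convention: barriers are counted from the reactant as the data set optimised it on its own; unless something else is named they are given in electronic energy, in the gas phase, at B3LYP-D3/TZVP. The energies are the RGD1 data set's own, at B3LYP-D3/TZVP; the set assigned the saddle point to this reaction with a trained classifier and reports no path followed from it at a DFT level; bond orders and charges are ours, at B3LYP-D3(BJ)/def2-SVP on the data set's geometries. For the forward step the calculation gives a barrier of 98.5 kcal/mol in electronic energy at B3LYP-D3/TZVP in the gas phase (above the reactant as the data set optimised it on its own). Between the two sides it gives a reaction energy of 56.9 kcal/mol in electronic energy at B3LYP-D3/TZVP in the gas phase (between the molecules of the two sides, each as the data set optimised it on its own). For the way back, small ring plus ketene to the five-membered ring, it gives a 41.6 kcal/mol reverse barrier in electronic energy at B3LYP-D3/TZVP in the gas phase (above the separate products, each as the data set optimised it on its own).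

That leaves the guesses, one at a time. On the look of the saddle point: the blind forecast that the transition state would be late holds: this is a late transition state. On the bond next to the two methyl groups: the blind forecast of 2.35 Å for C8-C5 at the transition state came out 0.21 Å too short. On the bond next to the ester carbonyl: the forecast of 2.15 Å for C6-C9 came out 0.53 Å too long. On the height of the climb: the blind forecast of 57.0 kcal/mol for the barrier in electronic energy at B3LYP-D3/TZVP in the gas phase (above the reactant as the data set optimised it on its own) came out 41.5 kcal/mol too low.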